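`CC(C)/[CH:1]=[S+:5]/[O-:9].CC(C)C[C:2]#[CH:3]`

Take C1-C3 and O9-C2, the two bonds that have to be made, and read them off the reaction as drawn: `CC(C)/[CH:1]=[S+:5]/[O-:9].CC(C)C[C:2]#[CH:3]>>CC(C)C[C:2]1=[CH:3][C@@H:1](C(C)C)[S:5][O:9]1`. The step drawn here, read from left to right, is a 1,3-dipolar cycloaddition of a sulfine (a thiocarbonyl oxide) to an alkyne.

Now the bonds already there. C1-S5 drops to a single bond, and C3-C2 drops to a double bond. S5-O9 is drawn as a single bond on both sides of the arrow, and on the left it carries a formal plus on S5 and a formal minus on O9.

What sits on each atom? C1 carries a hydrogen and the isopropyl group. C2 carries the isobutyl group, and C3 is the alkyne end with its hydrogen. Which atoms of the sulfine take part in the new bonds? C1 and O9 are the two ends of the chain C1, S5, O9, and C2 and C3 are the two carbons of the triple bond. Each end of the chain is joined to one alkyne carbon: C1 to C3, O9 to C2. Now follow the ring in the drawn product: C2, C3, C1, S5, O9, and back to C2. That makes a ring of five atoms, with a double bond between C2 and C3 and a stereocentre at C1. The isopropyl group stays on C1, and the isobutyl group stays on C2.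

You need two conventions for the numbers. What follows is electronic energy at B3LYP-D3(BJ)/def2-SVP in the gas phase wherever nothing else is named, with each barrier counted from the complex of the two partners. Charges are IAO charges and bond orders are Wiberg bond orders in the IAO basis.

Now walk along the path with your eye on two pairs of atoms, C1 with C3 and O9 with C2. 24% into the stretch of the path in which the bonds change, the electronic energy at B3LYP-D3(BJ)/def2-SVP in the gas phase stands at 16.9 kcal/mol above the complex of the two partners; C1-C3 is 2.30 Å long (bond order 0.20), O9-C2 is 2.43 Å long (0.13).

Where does the transition state lie? The transition state comes at 36% of the stretch of the path in which the bonds change. And how would you grade that position? Judged by how far the bond changes have come, the transition state is early. How high is this saddle point? The calculation gives a barrier of 18.7 kcal/mol in electronic energy above the complex of the two partners at B3LYP-D3(BJ)/def2-SVP in the gas phase. Beside it stands a barrier of 25.3 kcal/mol in electronic energy above the complex of the two partners at ωB97M-V/def2-TZVP//B3LYP-D3(BJ)/def2-SVP in the gas phase.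

In how many stages does the path run? The path runs in one stage. Do the two new bonds change together, or one after the other? C1-C3 reaches half of its change at 43% of the stretch of the path in which the bonds change, and O9-C2 reaches half of its change at 60% of that stretch.

Now look at C1-C3 and O9-C2 once more. 75% into the stretch of the path in which the bonds change, the electronic energy at B3LYP-D3(BJ)/def2-SVP in the gas phase stands at 9.2 kcal/mol below the complex of the two partners; C1-C3 is 1.65 Å long (bond order 0.92), O9-C2 is 1.85 Å long (0.72). Mind you, the point at 75% of that stretch is not the path's end: its energy stands 47.1 kcal/mol above the minimum at the product end of the path. For the whole step the calculation gives a reaction energy of -56.3 kcal/mol in electronic energy between the minima at the two ends of the path at B3LYP-D3(BJ)/def2-SVP in the gas phase. A basis as small as def2-SVP describes oxidised sulfur poorly. B3LYP-D3(BJ)/def2-SVP puts this step's reaction energy too low: on the same geometries ωB97M-V/def2-TZVP gives -47.1 kcal/mol.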